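The first thought on seeing `O=[c:3]1[o:2][c:6](-c2cccc(-c3cc(F)cc(F)c3)c2)[n:4][s:8]1>>O=[C:3]=[O:2].Fc1cc(F)cc(-c2cccc([C:6]#[N+:4][S-:8])c2)c1` is of one ring coming apart into two fragments. The step drawn here, read from left to right, is a loss of carbon dioxide from a 1,3,4-oxathiazol-2-one to a nitrile sulfide. The reactant holds a five-membered ring. C3 carries the exocyclic carbonyl oxygen and stands between O2 and S8. C6 stands between O2 and N4 and carries a phenyl ring, which in turn bears a difluorophenyl ring. The two fluorine atoms stand on the outer ring, and no bond of either aryl ring breaks in the step. N4 and S8 are joined to each other. Two bonds break, C6-O2 and S8-C3. C3 leaves with both of its oxygens as carbon dioxide, so C3-O2 rises to a double bond. C6, N4 and S8 stay on the aryl group as a chain of three atoms, and C6-N4 is drawn as a triple bond on the product side. That nitrile sulfide carries a formal positive charge on N4 and a formal negative charge on S8. Three questions arise from the drawing: how high the barrier stands, how far each breaking bond stretches at the transition state, and what the transition state looks like.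

The forecaster reasoned that nothing external adds to the ring. It reasoned that the cost would be how much of the two ring bonds must be lost before stable carbon dioxide and the new triple bond repay it. The forecaster judged the aryl group on C6 and the distant difluorophenyl ring to be remote and electronically mild, but was mistaken in calling the former remote, since that group is bonded directly to a reacting carbon. It expected them to change the barrier by little. The forecaster inferred a single barrier height from this balance. The two breaking bonds were expected to differ. The forecaster reasoned that S8-C3 was the longer and weaker bond. It argued that sulfur would accommodate the negative charge developing in the nitrile sulfide fragment. S8-C3 should therefore be considerably more stretched at the transition state than C6-O2. The forecaster pictured C6-O2 as a typical ester-like single bond that would extend to a smaller distance. Both bonds should stand stretched well beyond their reactant values at the saddle point. The forecaster reasoned that carbon dioxide would still be short of linear there and that the cyano triple bond would still be incomplete. It concluded that the transition state would be central rather than early or late.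

Now the height of the barrier. Barriers are counted from the minimum at the reactant end of the path; unless something else is named they are given in electronic energy, in the gas phase, at PBE0-D3(BJ)/def2-TZVP//B3LYP-D3(BJ)/def2-SVP. The computed path has a barrier of 41.1 kcal/mol in electronic energy above the minimum at the reactant end of the path at PBE0-D3(BJ)/def2-TZVP//B3LYP-D3(BJ)/def2-SVP in the gas phase. The blind forecast of 33.0 kcal/mol for the barrier in electronic energy above the minimum at the reactant end of the path at PBE0-D3(BJ)/def2-TZVP//B3LYP-D3(BJ)/def2-SVP in the gas phase came out 8.1 kcal/mol too low. The balance of the whole step is a reaction energy in electronic energy between the minima at the two ends of the path at PBE0-D3(BJ)/def2-TZVP//B3LYP-D3(BJ)/def2-SVP in the gas phase that comes to 17.3 kcal/mol.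

Turning to the geometry, the optimised structures have C6-O2 measuring 1.37 Å at the reactant end of the path and C6-O2 measuring 2.05 Å at the transition state. The forecast of 1.95 Å for C6-O2 came out 0.10 Å too short, which counts as a hit. The sulfur side of the ring is the other site of bond loss, and there the optimised structures have S8-C3 measuring 1.79 Å at the reactant end of the path and S8-C3 measuring 2.20 Å at the transition state. The forecast of 2.30 Å for S8-C3 came out 0.10 Å too long, which counts as a hit. The guess that S8-C3 would be the more stretched bond does not hold, however: it remains the longer of the two, but C6-O2 has lengthened more. The motion across the saddle point is carried by a single imaginary frequency of 411i cm-1. C6-O2 makes up 59% of the stretching of the two breaking bonds in the imaginary mode, and S8-C3 makes up 41% of the stretching of the two breaking bonds in the imaginary mode.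

What remains of each bond at the saddle point is the next matter. By bond order is meant the Wiberg bond order in the IAO basis, by charge the IAO charge, at B3LYP-D3(BJ)/def2-SVP. The bond order of S8-C3 at the transition state, 0.52, is larger than that of C6-O2, 0.27. Elsewhere in the ring, the saddle point has a C6-N4 bond order of 2.22 at the transition state and a C3-O2 bond order of 1.54. For the carbon of the unit that leaves, the path begins with C3 with a charge of 0.37 e at the reactant end of the path and reaches C3 with a charge of 0.52 e at the transition state. For the ring oxygen of that unit, the path begins with O2 with a charge of -0.30 e at the reactant end of the path and reaches O2 with a charge of -0.43 e at the transition state. How far has each breaking bond come on its way to the products? C6-O2 has covered 74% of the way to its product bond order, and S8-C3 has covered 50% of the way to its product bond order. The two breaking bonds have made 62% of their change in bond order on average. The blind forecast that the transition state would be central does not hold: the transition state is late.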